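`C[C@@:8]1(C(F)(F)F)[CH2:5][O:7][C:9]1=O`

A methyl group and a trifluoromethyl group sit on C8 of the lactone in `C[C@@:8]1(C(F)(F)F)[CH2:5][O:7][C:9]1=O>>C[C:8](C(F)(F)F)=[C:9]=O.[CH2:5]=[O:7]`. The step drawn here, read from left to right, is a [2+2] cycloreversion of a beta-lactone to a ketene and a carbonyl compound. C8 is a quaternary carbon and the one stereocentre of the reactant: beside those two groups it carries the ring methylene C5 and the carbonyl carbon C9. The three fluorines stand one carbon away from C8, on the trifluoromethyl carbon. C5 bears two hydrogens and is bonded to the ring oxygen O7, and O7 is bonded in turn to C9. C8, C5, O7 and C9 make up the four-membered ring of the lactone, and C5 is the one ring atom with hydrogens on it. C9 bears the carbonyl oxygen, and that oxygen stays on C9 in the product. Two ring bonds break, C8-C5 and O7-C9, and these two share no atom. The other two ring bonds remain: C8-C9 rises to a double bond, and C5-O7 rises to a double bond. The methyl and trifluoromethyl groups stay on C8 and take no part in any bond change. The ring is gone in the products. The ketene `C[C:8](=[C:9]=O)C(F)(F)F` has a new double bond between C8 and C9. C8 now bears the two groups and that double bond, and it is a stereocentre no longer, while C9 bears two double bonds, one to C8 and one to its oxygen. The other product is formaldehyde `[CH2:5]=[O:7]`, with a new double bond between C5 and O7 and the two hydrogens still on C5. Electronic energies in the gas phase, barriers from the reactant at its lowest located minimum; both levels on geometries from B3LYP-D3(BJ)/def2-SVP. At B3LYP-D3(BJ)/def2-SVP this step's barrier is 61.5 kcal/mol, at B3LYP-D3(BJ)/def2-TZVP 57.9 kcal/mol: a move by -3.6 kcal/mol. Over 164 steps of the class, computed alike, that change has a median of -2.8 kcal/mol; its middle eight tenths run from -3.6 kcal/mol to -2.3 kcal/mol: this step lies at the lower edge of that span. The barrier at B3LYP-D3(BJ)/def2-SVP with the class's median added came within 0.8 kcal/mol of the barrier at B3LYP-D3(BJ)/def2-TZVP in eight of ten or more of these steps: allow for as much on a next step of the class. This step's own sum, 58.7 kcal/mol, misses its barrier at B3LYP-D3(BJ)/def2-TZVP by 0.8 kcal/mol: within the allowance; taken as it is, the barrier at B3LYP-D3(BJ)/def2-SVP misses that at B3LYP-D3(BJ)/def2-TZVP by 3.6 kcal/mol; this step is one of the 164 steps counted. B3LYP-D3(BJ)/def2-TZVP puts this step's barrier too low: on the same geometries ωB97M-V/def2-TZVP gives 65.1 kcal/mol.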